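On seeing `C1CC1[NH+:3](C1CC1)[BH3-:8].[CH2:5]=[O:4]>>C1CC1[N:3](C1CC1)[BH2:8].[CH3:5][OH:4]`, the forecaster thought at once of two hydrogens crossing in a single move, H8 from boron to C5 and H3 from nitrogen to O4. The step drawn here, read from left to right, is a transfer of two hydrogens from an amine borane to a carbonyl group. Partner A is `[BH3-:8][NH+:3](C1CC1)C1CC1`, which bears B8, N3, H3 and H8, and partner B is `[CH2:5]=[O:4]`, which bears O4 and C5.

Read off the drawing, N3 carries two cyclopropyl rings, H3 and B8, and B8 carries H8 and two further hydrogens. Across the step, H3-O4 and H8-C5 form, H3-N3 and B8-H8 break, and C5-O4 drops to a single bond. On the right-hand side N3 still holds B8 and its two rings, B8 keeps two hydrogens, and the second product has the former H8 on C5 and the former H3 on O4.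

The forecaster reasoned that the two cyclopropyl groups would push charge toward boron and make the hydrogens there more ready to leave as hydride. It reasoned too that the same groups would make H3 less acidic. The hydride motion should therefore lead and the proton motion should lag. The forecaster expected B8-H8 to be clearly stretched at the transition state, and it expected H3-N3 to be only slightly lengthened. The forecaster judged the carbonyl of partner B easy to attack, and it thought the cyclic arrangement would help once the complex had formed. The forecaster inferred a figure for the barrier above the complex from these points. The transition state should sit central between the two ends when both transfers are averaged.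

Now to the computed structures, starting with the saddle point itself, which has a single imaginary frequency of 491i cm-1. The path starts out with H3-N3 at 1.03 Å at the reactant end of the path and then shows H3-N3 at 1.11 Å at the transition state. The forecast of 1.12 Å for H3-N3 was 0.01 Å too long, which counts as a hit. Over at boron, the path has B8-H8 at 1.23 Å at the reactant end of the path and then B8-H8 at 1.36 Å at the transition state. The forecast of 1.38 Å for B8-H8 was 0.02 Å too long, which counts as a hit. On the side of partner B, the two incoming hydrogens sit with H3-O4 at 1.44 Å and H8-C5 at 1.41 Å. At the other end of the path those contacts are finished bonds, with H3-O4 at 0.97 Å at the product end of the path and H8-C5 at 1.11 Å.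

For the next numbers, by bond order is meant the Wiberg bond order in the IAO basis, by charge the IAO charge, at B3LYP-D3(BJ)/def2-SVP. How far has each bond got by the saddle point? For the hydrogen leaving nitrogen, H3-N3 has made 22% of its change in bond order at the transition state, and H3-O4 has made 22% of its change in bond order. For the hydrogen leaving boron, B8-H8 has made 46% of its change in bond order, and H8-C5 has made 43% of its change in bond order. On average the four forming and breaking bonds stand at 33% of their change in bond order. The blind forecast that the transition state would be central does not hold: the transition state is early.

The two bonds between heavy atoms in the middle of all this carry a C5-O4 bond order of 1.42 at the transition state and a B8-N3 bond order of 0.87. At the oxygen, the path shows a charge of -0.36 e on O4 at the reactant end of the path and then a charge of -0.55 e on O4 at the transition state. At the carbonyl carbon, it shows a charge of 0.16 e on C5 at the reactant end of the path and then a charge of 0.06 e on C5 at the transition state. On the frontier orbitals of the two partners, the gap from the HOMO of partner A to the LUMO of partner B at B3LYP-D3(BJ)/def2-SVP, 5.9 eV, is smaller than the gap from the HOMO of partner B to the LUMO of partner A at B3LYP-D3(BJ)/def2-SVP, 8.0 eV.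

That leaves the energy, which is what anyone planning this step wants to see. Energies are given in electronic energy with zero-point energy at ωB97M-V/def2-TZVP//B3LYP-D3(BJ)/def2-SVP in the gas phase, unless something else is named, and a barrier is counted from the complex of the two partners. Over the whole step the calculation gives a -20.2 kcal/mol reaction energy in electronic energy with zero-point energy between the minima at the two ends of the path at ωB97M-V/def2-TZVP//B3LYP-D3(BJ)/def2-SVP in the gas phase. As for the climb, on the geometries optimised at B3LYP-D3(BJ)/def2-SVP, the saddle point's and those of the minima on both sides, the barrier in electronic energy with zero-point energy above the complex of the two partners in the gas phase comes to 4.5 kcal/mol at B3LYP-D3(BJ)/def2-SVP, 8.2 kcal/mol at B3LYP/6-31G(d), 1.8 kcal/mol at PBE0-D3(BJ)/def2-SVP, 8.0 kcal/mol at ωB97X-D/6-311+G(d,p) and 9.2 kcal/mol at ωB97M-V/def2-TZVP. The blind forecast of 17.0 kcal/mol for the barrier in electronic energy with zero-point energy above the complex of the two partners at ωB97M-V/def2-TZVP//B3LYP-D3(BJ)/def2-SVP in the gas phase was 7.8 kcal/mol too high.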